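`[CH:8]#[N+:4][NH-:3].Fc1cc(F)cc([C:2]#[CH:5])c1>>Fc1cc(F)cc(-[c:2]2[cH:8][n:4][nH:3][cH:5]2)c1`

`[CH:8]#[N+:4][NH-:3].CC(C)C[C:2]#[CH:5]>>CC(C)C[c:2]1[cH:8][n:4][nH:3][cH:5]1`

Read from left to right, both reactions drawn here are of one class: each is a 1,3-dipolar cycloaddition of a nitrile imine to an alkyne.

Same in both the 3,5-difluorophenyl member and the isobutyl member: the three-atom partner, the parent nitrile imine, a chain of C8, N4 and N3. Its end carbon C8 carries one hydrogen and is triply bonded to N4, which has the formal plus charge; N3 has the formal minus charge and one hydrogen. The other partner is a terminal alkyne in each member, with C5 as the end carbon, holding a hydrogen, and C2 as the inner one. The bond changes are shared too: C8-C2 forms and N3-C5 forms, two new bonds that join the ends of the chain to the alkyne carbons. Nothing breaks as drawn. C8-N4 and C2-C5, each triple on the left, are double in the ring on the right.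

The one change is the group on C2, an atom that takes on a new bond. In the 3,5-difluorophenyl member, C2 holds a benzene ring through a ring carbon, with fluorines on both positions meta to that link. In the isobutyl member, C2 holds a methylene carbon, which in turn carries a carbon with two methyl groups. Each product is a pyrazole, a five-membered ring of C2, C8, N4, N3 and C5, with hydrogens on C8, N3 and C5 and the varied group on C2.

The energies at both levels rest on the geometries optimised at B3LYP-D3(BJ)/def2-SVP; all barriers here are electronic energies in the gas phase; the zero of both barriers is the separated molecules; which barrier is the lower is said only for gaps over 1.0 kcal/mol.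

At M06-2X/def2-TZVP the calculation gives 10.5 kcal/mol for the 3,5-difluorophenyl member and 12.1 kcal/mol for the isobutyl member: the 3,5-difluorophenyl member has the lower barrier, by 1.6 kcal/mol.

The 3,5-difluorophenyl member comes to a barrier of 9.0 kcal/mol at ωB97M-V/def2-TZVP, the isobutyl member to one of 10.6 kcal/mol: the 3,5-difluorophenyl member has the lower barrier, by 1.6 kcal/mol.

Between M06-2X/def2-TZVP and ωB97M-V/def2-TZVP the two barriers move by -1.5 kcal/mol (the 3,5-difluorophenyl member) and -1.5 kcal/mol (the isobutyl member); the gap, the isobutyl member's barrier less the 3,5-difluorophenyl member's, stays at +1.6 kcal/mol: unchanged to the tenth.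

Among 171 counted pairs that 185 reactions of the class form, 1.5 kcal/mol is the median size of a barrier's move and 0.2 kcal/mol that of a gap's; eight of ten gaps move by 0.5 kcal/mol or less; of the 95 pairs whose gap is called at M06-2X/def2-TZVP, the order at ωB97M-V/def2-TZVP is the same in 88, the reverse in none and too close to call in 7; this pair is among those counted.

Turning to a further pair of the class, the gap at M06-2X/def2-TZVP carries over to ωB97M-V/def2-TZVP as it is, within 0.5 kcal/mol in eight cases of ten; against a gap's 0.2 kcal/mol, a barrier's own median move is 1.5 kcal/mol: twice as much or more; how true either level is lies outside these numbers.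

The gap of this pair moves by 0.0 kcal/mol, which lies within the 0.5 kcal/mol that covers eight cases of ten; the pair's order holds: the 3,5-difluorophenyl member has the lower barrier at M06-2X/def2-TZVP and at ωB97M-V/def2-TZVP.

How often such an estimate holds was counted on some computed cases of the class; for further cases it may hold less often.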